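`CC(C)(C)[C:6]#[N+:2][CH2-:8].c1csc([C:9]#[CH:1])c1`

Two bonds have to be made, C6-C1 and C8-C9, and none has to be broken outright: `CC(C)(C)[C:6]#[N+:2][CH2-:8].c1csc([C:9]#[CH:1])c1>>CC(C)(C)[C:6]1=[N:2][CH2:8][C:9](c2cccs2)=[CH:1]1`.

Going through the left side atom by atom, for my own sake. In `[CH2-:8][N+:2]#[C:6]C(C)(C)C` the tert-butyl group is bonded to C6, C6 is joined to N2, and N2 is joined to C8. N2 carries the formal plus charge, and C8 is a methylene end with the formal minus charge. So the open ends of this chain are C6 and C8, with N2 between them. The other partner, `[CH:1]#[C:9]c1cccs1`, is a terminal alkyne: C1 carries the hydrogen, C9 carries the thiophene ring, and the triple bond C1-C9 links them.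

Now the pairing in the drawn product. C6 goes to C1, the carbon with the hydrogen, and C8 goes to C9, the carbon with the thiophene ring. C1-C9 drops to a double bond, and so does C6-N2. C8 ends up as a ring methylene between N2 and C9. The new ring as drawn has five members, one of them nitrogen, and the drawn product carries no formal charges.

As drawn, from left to right, this step is a 1,3-dipolar cycloaddition of a nitrile ylide to an alkyne.

C6-C1 and C8-C9 are the bonds to watch along the path. Here the level is B3LYP-D3(BJ)/def2-SVP in the gas phase, energies are told in electronic energy and a barrier is measured from the complex of the two partners, save where something else is named. Bond orders are Wiberg bond orders in the IAO basis and charges are IAO charges. Along the path the bonds change in one stage.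

The atoms to look at are C6 and C1, then C8 and C9. 25% of the way along the stretch of the path in which the bonds change, the electronic energy at B3LYP-D3(BJ)/def2-SVP in the gas phase lies 9.1 kcal/mol above the complex of the two partners; C6-C1 measures 2.38 Å (bond order 0.21), C8-C9 measures 2.70 Å (0.13).

Where does the transition state lie? The transition state is reached at 28% of the stretch of the path in which the bonds change.

How high is that point? The saddle point carries a barrier of 9.2 kcal/mol at B3LYP-D3(BJ)/def2-SVP in the gas phase, in electronic energy, above the complex of the two partners. Beside it stands a barrier of 11.9 kcal/mol at ωB97M-V/def2-TZVP//B3LYP-D3(BJ)/def2-SVP in the gas phase, in electronic energy, above the complex of the two partners.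

How much of their change in bond order have C6-C1 and C8-C9 made at the transition state? The two forming bonds have made 18% of their change in bond order at the transition state, on average: by that measure (under 40% early, over 60% late) it is early; where it lies on the way, in per cent of the stretch, is another measure.

What do C6-C1 and C8-C9 measure near the close of the stretch? 97% of the way along the stretch of the path in which the bonds change, the electronic energy at B3LYP-D3(BJ)/def2-SVP in the gas phase lies 62.4 kcal/mol below the complex of the two partners; C6-C1 measures 1.63 Å (bond order 1.01), C8-C9 measures 1.59 Å (0.95). The point at 97% of that stretch is not the path's end: its energy stands 27.6 kcal/mol above the minimum at the product end of the path. The step as a whole carries a reaction energy of -90.0 kcal/mol at B3LYP-D3(BJ)/def2-SVP in the gas phase, in electronic energy, between the minima at the two ends of the path.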